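I start from the bonds, and for that I write out the step: `CC(=O)c1ccc([C:1]#[N+:2][CH-:6][C:4](C2CC2)=[O:8])cc1>>CC(=O)c1ccc(-[c:1]2[n:2][cH:6][c:4](C3CC3)[o:8]2)cc1`. The step drawn here, read from left to right, is a ring closure of a C-acyl nitrile ylide to an oxazole. C1-O8 forms, and that is the one new bond in the drawing. No bond is drawn as broken. On the left, C1-N2 is a triple bond and C4-O8 a double bond. On the right, both belong to the product's ring. C6-C4 is a single bond on the left and a ring bond on the right. I count the ring in the product: five atoms.

Now the neighbours. C1 carries a benzene ring with an acetyl group at the opposite position. C4 carries a cyclopropyl group. C4 is a carbonyl carbon and O8 is its oxygen. C6 carries one hydrogen and the formal negative charge, and N2 carries the formal positive charge. The chain runs C1, N2, C6, C4, O8, so its two ends join.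

Three things are open. How close do the two ends stand at the transition state? How far have the bonds changed there? How high is the climb, and where does the step end?

Charges are IAO charges and bond orders are Wiberg bond orders in the IAO basis, at B3LYP-D3(BJ)/def2-SVP. I take the new bond. The optimised saddle point has C1-O8 measuring 2.50 Å at the transition state, and the path ends with C1-O8 measuring 1.37 Å at the product end of the path. Its bonding at the saddle point amounts to C1-O8 with a bond order of 0.16 at the transition state. C1-O8 has covered 10% of the way to its product bond order. I turn to the remaining three bonds, and the calculation has C1-N2 with a bond order of 2.19, C4-O8 with a bond order of 1.59 and C6-C4 with a bond order of 1.20. This is an early transition state.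

Does electron density move at the two ends of the new bond on the way there? I compare each atom with itself. The carbon end shows C1 with a charge of 0.17 e at the reactant end of the path and C1 with a charge of 0.21 e at the transition state. The oxygen end shows O8 with a charge of -0.51 e at the reactant end of the path and O8 with a charge of -0.50 e at the transition state.

That leaves the energy. Unless the sentence names something else, read every energy as free energy (harmonic, 1 atm) at ωB97M-V/def2-TZVP on geometries from B3LYP-D3(BJ)/def2-SVP in the gas phase and every barrier as measured from the reactant at its lowest located minimum. The climb comes out as a barrier of 2.0 kcal/mol in free energy (harmonic, 1 atm) above the reactant at its lowest located minimum at ωB97M-V/def2-TZVP//B3LYP-D3(BJ)/def2-SVP in the gas phase. The step closes with a -42.6 kcal/mol reaction energy in free energy (harmonic, 1 atm) between the reactant and the product, each at its lowest located minimum at ωB97M-V/def2-TZVP//B3LYP-D3(BJ)/def2-SVP in the gas phase.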